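The problem as it is set: the reaction is `[H]/N=[C:1](/N)[CH:7](O)[CH2:4][O:3]CC>>O[CH:7]=[CH2:4].[H]/N=[C:1](/N)[O:3]CC`. How high is the barrier of this step, and what is its reaction energy? On the convention of the answer: the level is B3LYP-D3/TZVP in the gas phase and the energies are given in electronic energy, unless something else is named; a barrier is counted from the reactant as the data set optimised it on its own. The RGD1 data set gives the energies, at B3LYP-D3/TZVP; ours, on the set's geometries, are the bond orders and charges, at B3LYP-D3(BJ)/def2-SVP; the set assigned the saddle point to this reaction with a trained classifier, and it reports no path followed from it at a DFT level.

What has to be known at the outset is which bonds change, and the drawn structures say that. In the reactant the amidine carbon C1 is bonded to the carbinol carbon C7, which bears the hydroxyl group; C7 is bonded to the methylene carbon C4, and C4 carries the ethoxy oxygen O3. In the products C1 is bonded to O3, and C7 and C4 belong to a separate enol. So C7-C1 breaks, C4-O3 breaks, C1-O3 forms, and C7-C4 rises to a double bond. The four reacting atoms C1, C7, C4 and O3 form a ring of four atoms at the transition state.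

What would such a ring cost? The forecaster reasoned that a four-centre exchange of two single bonds should demand a great deal of energy, since two strong bonds would be breaking while the new double bond would be only partly made. It thought that the two nitrogens on C1 should let that carbon take up electron density from O3. It expected the hydroxyl group on C7 to support the emerging double bond, and it expected these polar contributions to bring the cost down from that of a pure hydrocarbon case. For this step the calculation gives a 76.7 kcal/mol barrier in electronic energy at B3LYP-D3/TZVP in the gas phase (above the reactant as the data set optimised it on its own). On the height of the barrier: the blind forecast of 55.0 kcal/mol for the barrier in electronic energy at B3LYP-D3/TZVP in the gas phase (above the reactant as the data set optimised it on its own) came out 21.7 kcal/mol too low.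

What does the ring look like at the saddle point? The forecaster expected C4-O3 to be considerably stretched there. It expected the forming C1-O3 to be still long and somewhat longer than the breaking bond, since it pictured the trigonal C1 as only beginning to pyramidalise. The calculation shows lengths of 1.72 Å for C1-O3 and 1.99 Å for C7-C1 and 1.95 Å for C4-O3 at the transition state. On the forming bond: the forecast of 2.05 Å for C1-O3 came out 0.33 Å too long. On the breaking bond to oxygen: the forecast of 1.95 Å for C4-O3 came out exactly right, which counts as a hit.

Lengths alone do not say how much of each bond is there, so a second measure is needed; by bond order is meant the Wiberg bond order in the IAO basis, by charge the IAO charge, at B3LYP-D3(BJ)/def2-SVP on the data set's geometries. The saddle point has a bond order of 0.55 for C1-O3 at the transition state, a bond order of 0.44 for C7-C1 and a bond order of 0.39 for C4-O3. The remaining ring bond shows a bond order of 1.33 for C7-C4. How far does that place the three bonds between their two sides? As a share: on average the three forming and breaking bonds stand at 56% of their change in bond order, and the saddle point is central.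

Is there charge separation in the ring? The calculation finds C1 with a charge of 0.37 e at the transition state and O3 with a charge of -0.43 e. The two carbons of the enol fragment appear as C7 with a charge of -0.02 e and C4 with a charge of -0.10 e.

What remains is the balance between the two sides. The calculation gives a reaction energy of 12.6 kcal/mol in electronic energy at B3LYP-D3/TZVP in the gas phase (between the molecules of the two sides, each as the data set optimised it on its own). For the way back it gives a reverse barrier of 64.1 kcal/mol in electronic energy at B3LYP-D3/TZVP in the gas phase (above the separate products, each as the data set optimised it on its own).

The answer: a barrier of 76.7 kcal/mol in electronic energy at B3LYP-D3/TZVP in the gas phase (above the reactant as the data set optimised it on its own); a reaction energy of 12.6 kcal/mol in electronic energy at B3LYP-D3/TZVP in the gas phase (between the molecules of the two sides, each as the data set optimised it on its own).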